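What sits on the reacting atoms in `C[C:7](=O)[NH:5][CH2:4][C:2](N)=O>>[NH:5]=[CH2:4].C[C:7](=O)[C:2](N)=O`? C7 is the carbonyl carbon of an acetyl group, bearing a methyl group and a doubly bonded oxygen, and C2 is the carbonyl carbon of a primary amide group, with its oxygen and its amino group. The bonds that change in this step: a carbon-carbon bond forms, a carbon-carbon bond breaks, a carbon-nitrogen bond breaks and a carbon-nitrogen single bond becomes a double bond; the members of its class, steps that start from one molecule, drawn from two public data sets and recomputed here, share this pattern. In the steps of one class the same bonds change and the same ones share an atom; the members have at most 10 non-hydrogen atoms. The reactant is one open-chain molecule, and you can trace its backbone yourself: the acetyl carbon C7 is bonded to the amide nitrogen N5, which carries one hydrogen; N5 is bonded to the methylene carbon C4, and C4 is bonded to C2. The four reacting atoms lie in one unbranched run, with C7 and C2 at its two ends. Which bonds change? C4-C2 breaks and N5-C7 breaks, and this frees the middle link of the run. C4-N5 rises to a double bond. C2-C7 forms between the two ends. What do you get? Two molecules: the imine `C=N`, and `C[C:7](=O)[C:2](N)=O`, where the new bond links two carbonyl carbons, with C7 bearing the methyl group and C2 the amino group.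

Electronic energies in the gas phase, barriers from the minimum at the reactant end of the path; both levels on geometries from B3LYP-D3(BJ)/def2-SVP. This step's barrier reads 97.7 kcal/mol at B3LYP/def2-SVP and 96.1 kcal/mol at B3LYP-D3(BJ)/def2-SVP, a move by -1.6 kcal/mol. The 162 steps of its class computed alike show -0.6 kcal/mol in the median for that change, eight of ten between -1.7 kcal/mol and +0.2 kcal/mol: this step lies inside that span. A median move of -0.6 kcal/mol is less than the scatter around it: the allowance counts for more than the median; for a next step of this class computed alike, add the class's median to its barrier at B3LYP/def2-SVP and allow 1.1 kcal/mol either way for the barrier at B3LYP-D3(BJ)/def2-SVP: of the steps counted, eight of ten or more bear that out. Taken as it is, this step's barrier at B3LYP/def2-SVP misses the one at B3LYP-D3(BJ)/def2-SVP by 1.6 kcal/mol; once the median is added the distance is 1.0 kcal/mol (the sum: 97.1 kcal/mol): within the allowance. This step is one of the 162 steps counted.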